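`[H]/N=[C:8](\[C:4](N)=[CH2:2])[N:6](C)C`

Student: Which bonds have to be made and broken at N6, C2, C4 and C8 in `[H]/N=[C:8](\[C:4](N)=[CH2:2])[N:6](C)C>>[H]/N=[C:8]1\[C-:4](N)[CH2:2][N+:6]1(C)C`, and how far does the barrier of this step depend on the kind of calculation?

Tutor: A carbon-nitrogen bond forms and a carbon-carbon double bond becomes a single bond: this step and the other members of its class, steps that start from one molecule, taken from a public data set and computed anew, share this pattern of bonds. For the class it counts which bonds change and which of them share an atom, nothing else in the molecule; no member has more than 10 non-hydrogen atoms.

Let us start with the reactant, `[H]/N=[C:8](\[C:4](=[CH2:2])N)[N:6](C)C`, an open chain with no ring anywhere in it. C8 is the central carbon of the molecule and bears three neighbours: an imine nitrogen carrying one hydrogen, the dimethylamino nitrogen N6, and C4. C4 bears a primary amino group and is joined by a double bond to C2, a methylene end with two hydrogens. N6 carries two methyl groups besides its bond to C8, and it has a lone pair as drawn.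

The bond to be made is N6-C2, from the dimethylamino nitrogen to the methylene end. C4-C2 drops to a single bond. At the saddle point the reacting atoms form a ring of four atoms: N6, C2, C4 and C8.

The product, `[H]/N=[C:8]1\[C-:4](N)[CH2:2][N+:6]1(C)C`, has a new four-membered ring. In it N6 bears a formal positive charge and four bonds to carbon, C4 bears a formal negative charge next to its amino group, and C2 is a ring methylene between them. The imine at C8 stands outside the ring.

The geometries come from B3LYP-D3(BJ)/def2-SVP; the barriers, electronic energies in the gas phase, count from the minimum at the reactant end of the path. Between B3LYP-D3(BJ)/def2-SVP and ωB97M-V/def2-TZVP this step's barrier moves by +0.2 kcal/mol: from 65.1 kcal/mol to 65.3 kcal/mol. That move has a median of -0.5 kcal/mol in its class (96 steps computed alike) and runs from -3.4 kcal/mol to +2.8 kcal/mol in eight of ten: this step lies inside that span. The class's median move is small, -0.5 kcal/mol, so it is the allowance that counts; what carries over to a next step computed alike is the barrier at B3LYP-D3(BJ)/def2-SVP plus the class's median, with an allowance of 3.3 kcal/mol, as an estimate of the barrier at ωB97M-V/def2-TZVP: it held in eight of ten or more of these steps. For this step the sum of 65.1 kcal/mol and the median is 64.6 kcal/mol; the barrier at ωB97M-V/def2-TZVP is 65.3 kcal/mol, 0.7 kcal/mol away, within the allowance; without the median the distance is 0.2 kcal/mol; here the barrier at B3LYP-D3(BJ)/def2-SVP taken as it is lies nearer than the sum. The 96 steps counted include this step.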